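In `C[CH2:3][CH:1]=O.N[NH:4]N>>C[CH3:3].N[N:4](N)[CH:1]=O`, the bonds C3-H4 and C1-N4 form, and the bonds N4-H4 and C3-C1 break. A carbon-hydrogen bond forms, a carbon-nitrogen bond forms, a carbon-carbon bond breaks and a hydrogen-nitrogen bond breaks: this pattern the step shares with the other members of its class, steps that start from two molecules, all from a public data set, all recomputed alike. The class takes in which changing bonds share an atom and leaves out all else in a structure; in size the members go up to 10 non-hydrogen atoms. One reactant, `C[CH2:3][CH:1]=O`, is propanal, an aldehyde of three carbons. Its carbonyl carbon C1 carries a double bond to oxygen, one hydrogen and a single bond to the methylene carbon C3, which in turn carries two hydrogens and a methyl group. The other reactant, `N[NH:4]N`, is triazane, an open chain of three nitrogens joined by single bonds. Its central nitrogen N4 carries two amino groups and the hydrogen H4. Neither molecule has a ring or a formal charge. At the saddle point C1, C3, N4 and H4 form a ring of four atoms. The new bond C3-H4 makes ethane, `C[CH3:3]`, in which C3 bears three hydrogens and a methyl group. The new bond C1-N4 makes `N[N:4](N)[CH:1]=O`, in which N4 bears a formyl group beside its two amino groups. The geometries come from B3LYP-D3(BJ)/def2-SVP; the barriers, electronic energies in the gas phase, count from the separated molecules. From B3LYP/def2-SVP to B3LYP-D3(BJ)/def2-SVP this step's barrier goes from 56.1 kcal/mol to 50.3 kcal/mol: by -5.8 kcal/mol. In its class, 90 steps computed alike, the same change comes to -6.2 kcal/mol in the median and to between -7.7 kcal/mol and -4.5 kcal/mol in eight of ten: this step lies inside that span. The barrier at B3LYP-D3(BJ)/def2-SVP of a next step computed alike is estimated by its barrier at B3LYP/def2-SVP with the class's median added, give or take 1.7 kcal/mol: it held in eight of ten or more of these steps. On this step itself the barrier at B3LYP/def2-SVP lies 5.8 kcal/mol from the one at B3LYP-D3(BJ)/def2-SVP; the median added brings it to 49.9 kcal/mol, 0.4 kcal/mol away: within the allowance. This step is itself among the 90 steps counted.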